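The forecaster pictured the step as a partner exchange inside one molecule. The reactant `C=[C:5](C)[C:4](=O)OO[C:7](N)=[O:8]` carries an acyl carbon, C4, bonded to the alkenyl carbon C5, and a peroxide bridge joins C4 to the carbon C7, which bears an amino group and the carbonyl oxygen O8. In the product `C=[C:5](C)[C:7]1(N)OO[C:4](=O)[O:8]1`, C5 is attached to C7, and C4 is attached to O8. On the drawn structures C4-C5 breaks, C7-C5 forms and C4-O8 forms, so a five-membered ring containing the peroxide pair closes.

The forecaster reasoned that a four-centre exchange in which a carbon-carbon single bond is cut would be intrinsically costly. It reasoned, mistakenly, that no lone pair or pi system could ease the crossing, although the lone pairs on O8 and the C7-O8 pi bond can take part. The substituents were expected to help only a little: the alkene and methyl group on C5 should let the migrating carbon carry some positive or radical character (probably wrong for the alkene, since C5 is vinylic rather than allylic), and the amino group on C7 should prepare that carbon to accept C5 (probably also wrong, since this donor makes C7 less electrophilic). The forecaster thought that the same amino group would make O8 a better nucleophile toward C4. The forecaster concluded that the barrier should nonetheless sit high. For the geometry, the breaking bond was expected to be stretched beyond a normal single bond. The new carbon-carbon bond was expected to be longer still, since the forecaster thought that its formation would trail the scission slightly. With making and breaking both pictured as partly advanced to a like degree, the saddle point should be central.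

In the calculation the reacting atoms C4, C5, C7 and O8 form a ring of four atoms at the transition state, which has a single imaginary frequency of 749i cm-1. The migrating carbon starts from a C4-C5 distance of 1.50 Å at the reactant end of the path. The optimised saddle point shows a C4-C5 distance of 1.90 Å at the transition state. On this breaking bond, the forecast of 2.00 Å for C4-C5 is 0.10 Å longer than the calculated value and counts as a hit. Toward its new partner, the same carbon stands at a C7-C5 distance of 2.00 Å. The forecast of 2.20 Å for C7-C5 is 0.20 Å longer than the calculated value. The third changing bond appears with a C4-O8 distance of 1.51 Å.

Lengths alone leave open how far each bond has come, and for that question the bond orders are of Wiberg's kind, in the IAO basis and the charges are IAO charges, at B3LYP-D3(BJ)/def2-SVP. By this measure C4-C5 stands at 51% of its change in bond order at the transition state, and C7-C5 stands at 41% of its change in bond order. For the carbon-oxygen contact, C4-O8 stands at 68% of its change in bond order. Over the set, the three forming and breaking bonds have made 53% of their change in bond order on average. Concerning the place of the saddle point along the path, the blind forecast that the transition state would be central holds: the saddle point is central.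

What remains is the height of the crossing. For the energies, the level is M06-2X/def2-TZVP//B3LYP-D3(BJ)/def2-SVP in the gas phase and the energies are given in electronic energy, unless something else is named; a barrier is counted from the minimum at the reactant end of the path. The two ends of the path are separated by a reaction energy of 3.8 kcal/mol in electronic energy between the minima at the two ends of the path at M06-2X/def2-TZVP//B3LYP-D3(BJ)/def2-SVP in the gas phase. The climb to the four-membered array comes out as a barrier in electronic energy above the minimum at the reactant end of the path at M06-2X/def2-TZVP//B3LYP-D3(BJ)/def2-SVP in the gas phase that comes to 76.8 kcal/mol. For this quantity, the blind forecast of 50.0 kcal/mol for the barrier in electronic energy above the minimum at the reactant end of the path at M06-2X/def2-TZVP//B3LYP-D3(BJ)/def2-SVP in the gas phase lies 26.8 kcal/mol under the calculated value.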